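Start with the bonds, class. Going from `C[O:3][CH:1]1[NH:2][C:4]1(C)N` to `[H]/[N:2]=[CH:1]\[C:4](C)(N)[O:3]C`, C4-O3 forms, C4-N2 breaks, C1-O3 breaks, and C1-N2 rises to a double bond. Read that off the drawings with me. The reactant holds a ring of three atoms, C1, N2 and C4. The methoxy oxygen O3 sits on C1, while C4 carries a methyl group and an amino group. In the product the small ring is gone, O3 has moved over to C4, and N2 remains attached to C1 alone as an imine nitrogen that keeps its hydrogen.

Which atoms take part at the saddle point? C1, N2, O3 and C4, and there they form a ring of four atoms. You see that all four changes belong to the same step.

Now for the real subject of today. The saddle point and the minima on both sides of it were optimised at B3LYP-D3(BJ)/def2-SVP, and every other level is a single point on those geometries. How much does the height of this step move when you change the level? Which way does it move each time? You need a convention before any energy is named: barriers are counted from the minimum at the reactant end of the path; unless something else is named they are given in electronic energy, in the gas phase, at B3LYP-D3(BJ)/def2-SVP.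

Take the shifts in turn, starting with the level that keeps the basis set of the geometry's own level. The calculation shows that going from B3LYP-D3(BJ)/def2-SVP to B3LYP/def2-SVP//B3LYP-D3(BJ)/def2-SVP, in electronic energy in the gas phase, moves the barrier, counted from the minimum at the reactant end of the path, by 0.3 kcal/mol, which counts as about the same. What happens at the next level? Here going from B3LYP-D3(BJ)/def2-SVP to M06-2X/def2-TZVP//B3LYP-D3(BJ)/def2-SVP, in electronic energy in the gas phase, raises the barrier, counted from the minimum at the reactant end of the path, by 7.3 kcal/mol. And the remaining one? The calculation shows that going from B3LYP-D3(BJ)/def2-SVP to ωB97M-V/def2-TZVP//B3LYP-D3(BJ)/def2-SVP, in electronic energy in the gas phase, raises the barrier, counted from the minimum at the reactant end of the path, by 3.5 kcal/mol.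

With the shifts in hand, you can look at the heights themselves, in the same order of levels. The calculation gives them as follows in a single line: on the geometries optimised at B3LYP-D3(BJ)/def2-SVP, the saddle point's and those of the minima on both sides, the barrier in electronic energy above the minimum at the reactant end of the path in the gas phase comes to 39.6 kcal/mol at B3LYP-D3(BJ)/def2-SVP, 39.9 kcal/mol at B3LYP/def2-SVP, 46.9 kcal/mol at M06-2X/def2-TZVP and 43.1 kcal/mol at ωB97M-V/def2-TZVP.

What about the energy of the step from end to end? At the geometry's own level the calculation gives a -14.2 kcal/mol reaction energy in electronic energy between the minima at the two ends of the path at B3LYP-D3(BJ)/def2-SVP in the gas phase. Next the calculation gives a -13.0 kcal/mol reaction energy in electronic energy between the minima at the two ends of the path at B3LYP/def2-SVP//B3LYP-D3(BJ)/def2-SVP in the gas phase. Then comes a -11.9 kcal/mol reaction energy in electronic energy between the minima at the two ends of the path at M06-2X/def2-TZVP//B3LYP-D3(BJ)/def2-SVP in the gas phase. To close the series, the calculation gives a -13.6 kcal/mol reaction energy in electronic energy between the minima at the two ends of the path at ωB97M-V/def2-TZVP//B3LYP-D3(BJ)/def2-SVP in the gas phase.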